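At the reactant end of the path the ring is still closed. The reaction as drawn is `N#Cc1ccc([C@H:9]2[CH:7]=[CH:6][O:1]2)cc1>>N#Cc1ccc(/[CH:9]=[CH:7]/[CH:6]=[O:1])cc1`. As drawn, from left to right, this step is a four-electron ring opening of a 2H-oxete.

The reactant holds a four-membered ring made of one oxygen and three carbons. O1 is bonded to C6 and to C9, and C6 and C7 share the ring's double bond. C9 is the saturated ring carbon; it carries one hydrogen and a benzene ring, and that benzene ring bears a cyano group in the para position. The drawn product has no such ring. An open chain runs from the benzene ring through C9, C7 and C6 to O1, and C6 is now the carbon of an aldehyde group.

Setting the two structures side by side gives the list of changes. O1-C9 breaks. O1-C6 rises to a double bond. C7-C9 rises to a double bond. C6-C7 drops to a single bond. So one bond breaks, three change their order, and no new bond joins two atoms that were unconnected. The cyano group and the benzene ring take part in none of these four changes as drawn.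

What follows is electronic energy at B3LYP-D3(BJ)/def2-SVP in the gas phase wherever nothing else is named, with each barrier counted from the minimum at the reactant end of the path. Throughout, bond orders are Wiberg bond orders in the IAO basis.

The one bond that breaks is the natural one to follow, so the bond to look at is O1-C9. 3% into the stretch of the path in which the bonds change, the electronic energy at B3LYP-D3(BJ)/def2-SVP in the gas phase stands at 5.5 kcal/mol above the minimum at the reactant end of the path; O1-C9 is 1.56 Å long (bond order 0.86).

Where does the transition state lie? The transition state lies at 56% of the stretch of the path in which the bonds change. How far have the bond changes come at that saddle point? Judged by how far the bond changes have come, the transition state is central. How high does the saddle point stand? The climb comes out as a barrier in electronic energy above the minimum at the reactant end of the path at B3LYP-D3(BJ)/def2-SVP in the gas phase that comes to 18.1 kcal/mol. Beside it stands a barrier in electronic energy above the minimum at the reactant end of the path at ωB97M-V/def2-TZVP//B3LYP-D3(BJ)/def2-SVP in the gas phase that comes to 22.4 kcal/mol.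

In how many stages do the four bonds change? Along the path the bonds change in one stage. Where on the path does the breaking bond pass the midpoint of its change? O1-C9 reaches half of its change at 58% of the stretch of the path in which the bonds change.

Beyond the transition state, O1-C9 is again the bond to look at. 76% into the stretch of the path in which the bonds change, the electronic energy at B3LYP-D3(BJ)/def2-SVP in the gas phase stands at 14.2 kcal/mol above the minimum at the reactant end of the path; O1-C9 is 2.11 Å long (bond order 0.27). At 76% of that stretch the path is not yet at its end: the energy there lies 46.5 kcal/mol above the minimum at the product end of the path. The calculation gives a reaction energy of -32.3 kcal/mol in electronic energy between the minima at the two ends of the path at B3LYP-D3(BJ)/def2-SVP in the gas phase.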